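I begin with the groups on the reacting atoms in `CC(=O)[N-:2]/[N+:8](C)=[N:6]/C(F)(F)F.FC(F)(F)[C:1]#[CH:9]>>CC(=O)[N:2]1[N:8](C)[N:6](C(F)(F)F)[C:1](C(F)(F)F)=[CH:9]1`. N2 carries an acetyl group and the formal negative charge. N8 carries a methyl group and the formal positive charge. N6 carries a trifluoromethyl group. C1 carries a trifluoromethyl group as well, and C9 carries one hydrogen.

As drawn, from left to right, this step is a 1,3-dipolar cycloaddition of an azimine to an alkyne.

I fix the bonds now. N6-C1 forms and N2-C9 forms, so a ring of five atoms closes. N6-N8 drops to a single bond. C1-C9 drops to a double bond.

How high is the barrier? The forecaster reasoned that azimines are quite reactive dipoles. It thought this dipole should distort easily toward the bent transition state. It argued that electron-withdrawing groups on the dipole and the alkyne would spoil the frontier-orbital match. The two trifluoromethyl groups near C1 and N6 should add a further cost. On the energy of the whole step, the forecaster reasoned that making two new bonds should be strongly favorable. It thought the two weak nitrogen-nitrogen single bonds in the ring should temper that gain.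

Numbers come next, and they need a convention: barriers are counted from the separated molecules; unless something else is named they are given in electronic energy, in the gas phase, at ωB97M-V/def2-TZVP//B3LYP-D3(BJ)/def2-SVP. I start with a barrier of 11.6 kcal/mol in electronic energy above the separated molecules at ωB97M-V/def2-TZVP//B3LYP-D3(BJ)/def2-SVP in the gas phase. The blind forecast of 18.0 kcal/mol for the barrier in electronic energy above the separated molecules at ωB97M-V/def2-TZVP//B3LYP-D3(BJ)/def2-SVP in the gas phase lies 6.4 kcal/mol over the calculated value.

I take the kinds of energy in turn. Zero-point energy comes first, and I write down a barrier of 12.5 kcal/mol in electronic energy with zero-point energy above the separated molecules at ωB97M-V/def2-TZVP//B3LYP-D3(BJ)/def2-SVP in the gas phase.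

The enthalpy of activation is the heat content of the transition state minus that of the reactants, with vibrational and thermal energy included.

For that kind, the calculation has a barrier of 12.0 kcal/mol in enthalpy above the separated molecules at ωB97M-V/def2-TZVP//B3LYP-D3(BJ)/def2-SVP in the gas phase. I move to free energy and note a barrier of 25.4 kcal/mol in free energy (harmonic, 1 atm) above the separated molecules at ωB97M-V/def2-TZVP//B3LYP-D3(BJ)/def2-SVP in the gas phase. I change the treatment of the low modes and arrive at a barrier of 26.2 kcal/mol in free energy (low modes after Grimme, 1 atm) above the separated molecules at ωB97M-V/def2-TZVP//B3LYP-D3(BJ)/def2-SVP in the gas phase. I go back and change the standard state, which gives a barrier of 23.5 kcal/mol in free energy (harmonic, 1 M) above the separated molecules at ωB97M-V/def2-TZVP//B3LYP-D3(BJ)/def2-SVP in the gas phase. Both changes at once give a barrier of 24.3 kcal/mol in free energy (low modes after Grimme, 1 M) above the separated molecules at ωB97M-V/def2-TZVP//B3LYP-D3(BJ)/def2-SVP in the gas phase.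

Now the starting point. The two partners can also count from their complex, and there I find a barrier of 19.2 kcal/mol in electronic energy above the complex of the two partners at ωB97M-V/def2-TZVP//B3LYP-D3(BJ)/def2-SVP in the gas phase. That same zero also carries a barrier of 22.1 kcal/mol in free energy (harmonic, 1 atm) above the complex of the two partners at ωB97M-V/def2-TZVP//B3LYP-D3(BJ)/def2-SVP in the gas phase.

Counted from the complex of the two partners the barrier in electronic energy at B3LYP-D3(BJ)/def2-SVP in the gas phase is 11.3 kcal/mol higher than counted from the separated molecules. One caution: in a basis of this size each partner borrows the other's basis functions once the two are close, which lowers the complex and the transition state by a few kcal/mol against the separated molecules (basis-set superposition).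

Where does the step lead? The path has a -61.3 kcal/mol reaction energy in electronic energy between the minima at the two ends of the path at ωB97M-V/def2-TZVP//B3LYP-D3(BJ)/def2-SVP in the gas phase. The two sides have a -68.9 kcal/mol reaction energy in electronic energy between the separate, relaxed molecules of the two sides at ωB97M-V/def2-TZVP//B3LYP-D3(BJ)/def2-SVP in the gas phase. The blind forecast of -35.0 kcal/mol for the reaction energy in electronic energy between the separate, relaxed molecules of the two sides at ωB97M-V/def2-TZVP//B3LYP-D3(BJ)/def2-SVP in the gas phase lies 33.9 kcal/mol over the calculated value.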